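The bonds to be made and broken stand in the labelled reaction `O=[c:8]1[o:3][n:4][c:5]([CH2:7]c2ccc(-c3ccccc3F)cc2)[o:1]1>>O=[C:8]=[O:3].Fc1ccccc1-c1ccc([CH2:7][N:4]=[C:5]=[O:1])cc1`: C7-N4 forms, and C7-C5, N4-O3 and C8-O1 break. The ring of the reactant has five atoms, in the order C8, O3, N4, C5, O1, and C8 also carries an oxygen outside the ring. C7 is the methylene carbon on C5, and its other bond runs to a benzene ring that bears a fluorinated phenyl ring. Read from the drawing, C7 changes its partner from C5 to N4, while C5-O1 and O3-C8 each rise to a double bond. The step drawn here, read from left to right, is a loss of carbon dioxide from a dioxazolone to an isocyanate (the Lossen type). The saddle point and the minima on both sides were optimised at B3LYP-D3(BJ)/def2-SVP, and each further level below is a single point on those structures.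

How high is the saddle point at the level of its own optimisation? Energies are given in electronic energy at B3LYP-D3(BJ)/def2-SVP in the gas phase, unless something else is named, and a barrier is counted from the reactant at its lowest located minimum. For this step the calculation gives a 37.2 kcal/mol barrier in electronic energy above the reactant at its lowest located minimum at B3LYP-D3(BJ)/def2-SVP in the gas phase.

What separates the two sides of the equation at that level? The products are carbon dioxide, `O=C=O`, and the isocyanate `O=C=NCc1ccc(-c2ccccc2F)cc1`. The computed step comes out with a reaction energy in electronic energy between the separate, relaxed molecules of the two sides at B3LYP-D3(BJ)/def2-SVP in the gas phase that comes to -38.4 kcal/mol.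

What does a different functional on the same basis set give for this saddle point? The next level to ask is PBE0-D3(BJ)/def2-SVP. Its single point arrives at a 45.0 kcal/mol barrier in electronic energy above the reactant at its lowest located minimum at PBE0-D3(BJ)/def2-SVP//B3LYP-D3(BJ)/def2-SVP in the gas phase. For the two sides of the equation, the calculation has a reaction energy in electronic energy between the separate, relaxed molecules of the two sides at PBE0-D3(BJ)/def2-SVP//B3LYP-D3(BJ)/def2-SVP in the gas phase that comes to -32.8 kcal/mol. Set against B3LYP-D3(BJ)/def2-SVP, PBE0-D3(BJ)/def2-SVP//B3LYP-D3(BJ)/def2-SVP raises the barrier, counted from the reactant at its lowest located minimum, by 7.8 kcal/mol, both in electronic energy in the gas phase.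

And a third functional, still on that basis set? Here the level is ωB97X-D/def2-SVP. The same saddle point now stands at a 45.2 kcal/mol barrier in electronic energy above the reactant at its lowest located minimum at ωB97X-D/def2-SVP//B3LYP-D3(BJ)/def2-SVP in the gas phase. The two sides of the equation come with a reaction energy in electronic energy between the separate, relaxed molecules of the two sides at ωB97X-D/def2-SVP//B3LYP-D3(BJ)/def2-SVP in the gas phase that comes to -36.9 kcal/mol. Set against B3LYP-D3(BJ)/def2-SVP, ωB97X-D/def2-SVP//B3LYP-D3(BJ)/def2-SVP raises the barrier, counted from the reactant at its lowest located minimum, by 8.0 kcal/mol, both in electronic energy in the gas phase.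

What remains is the basis set. The final single point on the saddle point yields a 42.6 kcal/mol barrier in electronic energy above the reactant at its lowest located minimum at ωB97X-D/def2-TZVP//B3LYP-D3(BJ)/def2-SVP in the gas phase. Reactant and products are separated by a reaction energy in electronic energy between the separate, relaxed molecules of the two sides at ωB97X-D/def2-TZVP//B3LYP-D3(BJ)/def2-SVP in the gas phase that comes to -39.5 kcal/mol. Set against B3LYP-D3(BJ)/def2-SVP, ωB97X-D/def2-TZVP//B3LYP-D3(BJ)/def2-SVP raises the barrier, counted from the reactant at its lowest located minimum, by 5.4 kcal/mol, both in electronic energy in the gas phase.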